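`C/[N:8]=[C:9](\O)[C:2](=O)[OH:3]`

The bonds at stake are C2-N8, C9-O3, C2-O3 and C9-N8, and they sit in this reaction: `C/[N:8]=[C:9](\O)[C:2](=O)[OH:3]>>C[N:8]1[C:2](=O)[C:9]1(O)[OH:3]`. In this step, as in every member of its class, a carbon-nitrogen bond forms, a carbon-oxygen bond forms, a carbon-oxygen bond breaks and a carbon-nitrogen double bond becomes a single bond; the members are steps that start from one molecule, all from a public data set and recomputed here. The sorting looks at the changing bonds and at which of them share an atom, at nothing beyond in the molecule; the members hold up to 9 non-hydrogen atoms.

The reactant is a small open-chain molecule with two carbons joined to each other, each carrying oxygen. C9 is an imine-type carbon: it bears a hydroxyl group and a double bond to N8, and N8 carries a methyl group. C2 is the carbon of a carboxylic acid, with a carbonyl oxygen and the hydroxyl oxygen O3. Reactant and product are isomers: the same atoms, connected differently. O3 passes from C2 to C9, and N8 takes up the place on C2 that O3 gives up. C2-O3 breaks, C9-O3 forms, C2-N8 forms, and C9-N8 drops to a single bond. At the saddle point the reacting atoms C2, N8, C9 and O3 form a ring of four atoms. The product holds a new three-membered ring of N8, C2 and C9. In that ring C2 is a carbonyl carbon bonded to N8, and C9 bears two hydroxyl groups, one of them through O3.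

Geometries from B3LYP-D3(BJ)/def2-SVP; on them electronic energies in the gas phase, barriers from the minimum at the reactant end of the path. This step's barrier is 81.7 kcal/mol at B3LYP-D3(BJ)/def2-SVP and 79.4 kcal/mol at ωB97M-V/def2-TZVP: it moves by -2.3 kcal/mol. Over 74 steps of the class, computed alike, that change has a median of +0.9 kcal/mol; its middle eight tenths run from -3.3 kcal/mol to +3.1 kcal/mol: this step lies inside that span. The class moves by +0.9 kcal/mol in the median, by less than its allowance; on a single step the median may help or not; for a next step of this class computed alike, add the class's median to its barrier at B3LYP-D3(BJ)/def2-SVP and allow 4.2 kcal/mol either way for the barrier at ωB97M-V/def2-TZVP: eight of ten or more of the counted steps lay inside. This step's own barriers, 81.7 kcal/mol at B3LYP-D3(BJ)/def2-SVP and 79.4 kcal/mol at ωB97M-V/def2-TZVP, differ by 2.3 kcal/mol; adding the median gives 82.6 kcal/mol and leaves 3.2 kcal/mol: within the allowance; on this step the median added makes the miss larger, not smaller. The 74 steps counted include this step.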